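Question: in the step `CCO[C@H:9](C)[CH2:1][O:2][CH:4]=[O:8]>>CCO[C:9](C)=[CH2:1].[O:2]=[CH:4][OH:8]`, what is each molecule, and which bonds change between which atoms? C9 carries an ethoxy group, a methyl group and H9, and it is a stereocentre as drawn; next to it stands C1, a methylene carbon that carries O2 of a formate group. The step drawn here, read from left to right, is an ester pyrolysis (syn elimination of an acid from a carboxylic or carbonic ester). The reactant `CCO[C@H:9](C)[CH2:1][O:2][CH:4]=[O:8]` is a formate ester, in which O2 joins C1 to the formyl carbon C4 and O8 is the carbonyl oxygen on C4. The product side holds two separate molecules: the enol ether `[CH2:1]=[C:9](C)OCC` and formic acid `[O:2]=[CH:4][OH:8]`. H9 passes from C9 to O8: the H9-O8 bond is new and the H9-C9 bond is gone. The C1-O2 bond breaks as well. C9-C1 rises to a double bond, O2-C4 rises to a double bond, and C4-O8 drops to a single bond. C9 is no stereocentre on the product side. Reaction energies are differences between the separate, relaxed molecules of the two sides; the geometries come from B3LYP-D3(BJ)/def2-SVP and stay the same at both levels; the energies are electronic, in the gas phase. For this step the calculation gives a reaction energy of 7.4 kcal/mol at B3LYP/def2-SVP and of 12.2 kcal/mol at B3LYP-D3(BJ)/def2-SVP; the shift is +4.8 kcal/mol. Among the 220 steps counted for this class, shifts run from +3.9 kcal/mol to +6.5 kcal/mol in eight cases of ten, with a median of +4.8 kcal/mol; this step is among those counted and lies inside that span. Given a further step of the class, add 4.8 kcal/mol to its reaction energy at B3LYP/def2-SVP to estimate the one at B3LYP-D3(BJ)/def2-SVP; 1.7 kcal/mol is the margin, that span's farthest reach from its median; such a margin covers the move from one level to the other and says nothing of the error left at the second. Worked on this step, 7.4 kcal/mol plus 4.8 kcal/mol makes 12.2 kcal/mol: the value at B3LYP-D3(BJ)/def2-SVP, to the tenth.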